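The groups on and next to the reacting atoms can be read straight from the drawing: `C1CO[B:4]([CH2:6][CH:7]=[CH2:5])O1.FC[CH:8]=[O:9]>>FC[C@@H:8]([CH2:5][CH:7]=[CH2:6])[O:9][B:4]1OCCO1`. The step drawn here, read from left to right, is an allylboration of an aldehyde. On the left stands `[CH2:5]=[CH:7][CH2:6][B:4]1OCCO1`. Its boron, B4, sits in a five-membered ring with two oxygens and two carbons, and its remaining bond goes to C6, the methylene end of an allyl group. C6 is joined to C7, and C7 is double-bonded to C5, the terminal methylene carbon. The partner, `[O:9]=[CH:8]CF`, is an aldehyde: C8 carries one hydrogen, a double bond to O9 and a fluoromethyl group. On the right stands one molecule, `[CH2:6]=[CH:7][CH2:5][C@H:8](CF)[O:9][B:4]1OCCO1`, a borate ester of a homoallylic alcohol. C5-C8 is a new bond, joining the terminal carbon of the allyl unit to the aldehyde carbon, and B4-O9 is a new bond as well. C6-B4 is lost. C5-C7 drops to a single bond, C7-C6 rises to a double bond, and O9-C8 drops to a single bond. In the product C8 bears four different groups: hydrogen, fluoromethyl, the oxygen O9 and the allyl carbon C5, and the drawing gives this centre one defined configuration. All energies are electronic energies in the gas phase; the two levels differ in how the energy is computed, not in the structures: the geometries are those of B3LYP-D3(BJ)/def2-SVP; reaction energies are differences between the separate, relaxed molecules of the two sides. This step's reaction energy reads -47.8 kcal/mol at B3LYP-D3(BJ)/def2-SVP and -44.9 kcal/mol at ωB97M-V/def2-TZVP: a shift of +2.9 kcal/mol. Within the class, over 98 counted steps, the same change of level shifts the reaction energy by +2.0 kcal/mol in the median, by +0.6 kcal/mol to +2.9 kcal/mol in eight of ten; this step, one of those counted, lies at the upper end of that span. With a further step of this class in hand, its reaction energy at B3LYP-D3(BJ)/def2-SVP plus 2.0 kcal/mol stands for the one at ωB97M-V/def2-TZVP, give or take 1.4 kcal/mol, as far as that span reaches from the median; what the margin covers is the shift's spread among the counted steps, not the error of either level. Worked on this step, -47.8 kcal/mol plus 2.0 kcal/mol makes -45.8 kcal/mol; the calculation at ωB97M-V/def2-TZVP has -44.9 kcal/mol, a gap of 0.9 kcal/mol, inside the margin.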